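Question: along the path of the reaction `C[C:4]#[N+:2][N-:3]c1ccc(C#N)cc1.CN(C)[C:5]#[N:6]>>CN(C)[c:5]1[n:3](-c2ccc(C#N)cc2)[n:2][c:4](C)[n:6]1`, which bonds change, in what sequence, and how high is the barrier?

Answer: at the reactant end stand the two partners, `C[C:4]#[N+:2][N-:3]c1ccc(C#N)cc1` and `CN(C)[C:5]#[N:6]`. In the left-hand partner, C4 carries a methyl group and is drawn with a triple bond to N2. N2 bears the formal positive charge and N3 the formal negative charge. N3 also carries a benzene ring with a cyano group in the para position, and that cyano group stands unchanged in the product as drawn. In the right-hand partner, C5 carries a dimethylamino group and is drawn with a triple bond to N6. The product is `C[c:4]1[n:6][c:5](N(C)C)[n:3](-c2ccc(C#N)cc2)[n:2]1`. Reading the labels across the arrow gives the new connections: C4-N6 forms and N3-C5 forms. The chain of C4, N2 and N3 stays connected, and its two ends are now joined through C5 and N6, so a ring closes. A five-membered ring with three nitrogen atoms and two carbon atoms results, and it carries no formal charges. The methyl group stays on C4, the dimethylamino group on C5 and the benzene ring on N3.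

As drawn, from left to right, this step is a 1,3-dipolar cycloaddition of a nitrile imine to a cyano group.

As a convention, unless something else is named, barriers are counted from the complex of the two partners and given in electronic energy, in the gas phase, at B3LYP-D3(BJ)/def2-SVP. Further, by bond order is meant the Wiberg bond order in the IAO basis, by charge the IAO charge.

The atoms to watch along the path are C4 and N6 on one side and N3 and C5 on the other: 2% into the stretch of the path in which the bonds change, the electronic energy at B3LYP-D3(BJ)/def2-SVP in the gas phase stands at 7.1 kcal/mol above the complex of the two partners; C4-N6 is 2.28 Å long (bond order 0.11), N3-C5 is 2.79 Å long (0.04).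

Where does the transition state lie? The transition state is reached at 17% of the stretch of the path in which the bonds change. How high is the barrier there? The calculation gives a 10.0 kcal/mol barrier above the complex of the two partners, in electronic energy at B3LYP-D3(BJ)/def2-SVP in the gas phase, and beside it an 11.2 kcal/mol barrier above the complex of the two partners, in electronic energy at ωB97M-V/def2-TZVP//B3LYP-D3(BJ)/def2-SVP in the gas phase. How far have the two forming bonds come at that point? At the transition state the two forming bonds stand, on average, at 17% of their change in bond order; under 40% counts as early and over 60% as late, so it is early; the per cent of the stretch measures something else, the place on the way. Which of the two forming bonds has come further there? At the transition state, N3-C5 is less advanced than C4-N6.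

Do C4-N6 and N3-C5 change together or one after the other? Along the path C4-N6 changes before N3-C5. On the stretch itself, C4-N6 reaches half of its change at 27% of the stretch of the path in which the bonds change, and N3-C5 reaches half of its change at 73% of that stretch. The path runs in two stages through a single transition state, with no minimum between them.

The same two bonds, C4-N6 and N3-C5, are the ones to read at the next point: 98% into the stretch of the path in which the bonds change, the electronic energy at B3LYP-D3(BJ)/def2-SVP in the gas phase stands at 39.9 kcal/mol below the complex of the two partners; C4-N6 is 1.37 Å long (bond order 1.23), N3-C5 is 1.54 Å long (1.04).

The path goes on beyond the point at 98% of that stretch: the energy there is still 27.3 kcal/mol above the minimum at the product end of the path. The step shows a -67.2 kcal/mol reaction energy between the minima at the two ends of the path, in electronic energy at B3LYP-D3(BJ)/def2-SVP in the gas phase.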